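`Fc1c(F)c(F)c([C:6]2=[C:10](Cl)[C:9](=[O:1])[C:8](=[O:2])[O:4]2)c(F)c1F>>[O+:2]#[C-:8].Fc1c(F)c(F)c([C:6](=[O:4])[C:10](Cl)=[C:9]=[O:1])c(F)c1F`

`CC(=O)c1ccc([C:6]2=[C:10](Cl)[C:9](=[O:1])[C:8](=[O:2])[O:4]2)cc1>>CC(=O)c1ccc([C:6]([C:10](Cl)=[C:9]=[O:1])=[O:4])cc1.[C-:8]#[O+:2]`

The two reactions drawn here belong to one class: read from left to right, each is a loss of carbon monoxide from a furan-2,3-dione to an alpha-oxoketene.

The single change between the two structures is the aryl group on C6: the pentafluorophenyl member carries a benzene ring with five fluorine atoms there, and the 4-acetylphenyl member carries a benzene ring with an acetyl group para to the point of attachment. Each reactant is built on a five-membered ring of one oxygen atom and four carbon atoms. In that ring, O4 is bonded to C6 and to C8, C8 bears the carbonyl oxygen O2, C9 bears the carbonyl oxygen O1, and C10 bears the chlorine atom. C6 and C10 are joined by the ring double bond. In both reactions O4-C8 and C8-C9 break, and no new bond forms between separate atoms. C8 and O2 leave as carbon monoxide, and the ring opens to a chain. In this chain, O4-C6 rises to a double bond, C10-C6 drops to a single bond, and C9-C10 rises to a double bond; in the carbon monoxide, C8-O2 rises to a triple bond. The aryl group stays on C6, which is now a ketone carbon, and the chlorine atom stays on C10, the terminal carbon of the ketene unit. C6 belongs to neither breaking bond, and it stands next to O4, so the changed group sits one atom away from the reacting O4-C8 bond. The products of each member are carbon monoxide and the open-chain alpha-oxoketene bearing that member's aryl group.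

Each structure is the one optimised at B3LYP-D3(BJ)/def2-SVP, whatever the level of its energy; for either member a barrier is the height above the reactant at its lowest located minimum; a gap is called only where it is larger than 1.0 kcal/mol; the numbers compared are electronic energies in the gas phase.

At M06-2X/def2-TZVP the barrier is 30.8 kcal/mol for the pentafluorophenyl member and 34.4 kcal/mol for the 4-acetylphenyl member: the pentafluorophenyl member has the lower one, by 3.6 kcal/mol.

For the pentafluorophenyl member the barrier at ωB97M-V/def2-TZVP is 29.2 kcal/mol, for the 4-acetylphenyl member it is 32.6 kcal/mol; the pentafluorophenyl member's is the lower by 3.4 kcal/mol.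

Set against M06-2X/def2-TZVP, ωB97M-V/def2-TZVP moves the pentafluorophenyl member's barrier by -1.6 kcal/mol and the 4-acetylphenyl member's by -1.8 kcal/mol; the gap, the 4-acetylphenyl member's barrier less the pentafluorophenyl member's, goes from +3.6 kcal/mol to +3.4 kcal/mol: a move of 0.2 kcal/mol.

Over 345 counted pairs, made of 238 reactions of this class, by size, the median move is 1.2 kcal/mol for a barrier and 0.2 kcal/mol for a gap, and eight gaps of ten move by 0.6 kcal/mol or less; 196 of the pairs have a gap that is called at M06-2X/def2-TZVP: at ωB97M-V/def2-TZVP the order is kept in 186 of these, turned round in none and too close to call in 10; this pair is one of those counted.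

If a further pair of this class is in question, what the gap is at M06-2X/def2-TZVP serves as the estimate at ωB97M-V/def2-TZVP, and 0.6 kcal/mol is what eight of ten keep within; the barriers themselves move at least twice as far: 1.2 kcal/mol in the median against 0.2 kcal/mol; what is counted is how the change of level carries through a pair, not the error of either level.

Here the gap moves by 0.2 kcal/mol and so lies within the 0.6 kcal/mol that eight of ten keep; the pentafluorophenyl member has the lower barrier at M06-2X/def2-TZVP and at ωB97M-V/def2-TZVP alike: the order holds.

How often such an estimate holds was counted on some computed cases of the class; for further cases it may hold less often.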